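How far along its path does the saddle point of `[cH:5]1[cH:7][n:1][n:2][cH:4][n:10]1.CC(C)(C)[CH:6]=[CH2:8]>>CC(C)(C)[C@H:6]1[C@@H:4]2[N:2]=[N:1][C@@H:7]([CH:5]=[N:10]2)[CH2:8]1` lie, how does that go with the reaction energy, and does this step go with its class?

C7-C8 forms and C4-C6 forms, and no bond breaks as drawn; what else changes is the order of seven bonds that stay in place. As drawn, from left to right, this step is a Diels-Alder reaction of an azine with an alkene.

The azine `[cH:5]1[cH:7][n:1][n:2][cH:4][n:10]1` is a ring of six atoms, running N1, N2, C4, N10, C5, C7 and back to N1. Its three carbons, C4, C5 and C7, each bear one hydrogen and no other group, and its three nitrogens, N1, N2 and N10, bear nothing. C4 stands between N2 and N10, and C7 stands between N1 and C5. Two routes link C4 to C7: one through N2 and N1, the other through N10 and C5. The alkene `CC(C)(C)[CH:6]=[CH2:8]` has its double bond between C6 and C8. C8 is a methylene end with two hydrogens, and C6 bears one hydrogen and the tert-butyl group.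

The alkene adds across C4 and C7 of the ring. C6, the carbon with the tert-butyl group, bonds to C4, the ring carbon flanked by two nitrogens. C8, the methylene end, bonds to C7, whose ring neighbours are N1 and C5. The tert-butyl group therefore stands on a reacting atom, at one end of the new bond C4-C6, while C8 carries nothing beyond its hydrogens.

In the ring, N1-N2 rises to a double bond and C5-N10 rises to a double bond. C7-N1, N2-C4, C5-C7 and C4-N10 each drop to a single bond. In the alkene, C8-C6 drops to a single bond.

The product `CC(C)(C)[C@H:6]1[C@@H:4]2[N:2]=[N:1][C@@H:7]([CH:5]=[N:10]2)[CH2:8]1` is a bicycle with C4 and C7 as its bridgeheads, linked by three bridges of two atoms each: N2 and N1 with their double bond, N10 and C5 with theirs, and C6 and C8 joined by a single bond. C4 and C7 each keep their hydrogen, C5 keeps its hydrogen, and C6 keeps the tert-butyl group.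

Energies are electronic, at B3LYP-D3(BJ)/def2-SVP in the gas phase, counted from the complex of the two partners; how far a bond has come means the share made of its change in Wiberg bond order between the path's two ends. 23.1 kcal/mol up to the saddle point, -9.6 kcal/mol from end to end of the path. The saddle point in numbers: C7-C8 2.11 Å (bond order 0.42) and C4-C6 2.18 Å (bond order 0.38). There the two forming bonds have come 42% of their way on the mean; in its class, 210 steps computed alike, the median is 42% and eight of ten lie between 39% and 44%: this step lies inside that span. Halved at the median of their reaction energies, -7.0 kcal/mol, these steps show a median of 41% at the saddle points of the more downhill half and of 43% in the other half: in this class the bonds have come less far at the saddle points of the more downhill steps; this step is of the more downhill half. The 87 classes computed alike, cut in three by their median reaction energies: in the most downhill third (-107.9 kcal/mol to -31.5 kcal/mol) the classes' saddle points lie at a median of 27%, in the middle third at 39%, in the third at the uphill end (-9.5 kcal/mol to +39.7 kcal/mol) at 51%; this step's class, at -7.0 kcal/mol, is of the last third; for related steps textbooks know this direction, the more downhill the earlier the saddle point, as the Hammond postulate. Within 3 points of the median of this step's class: there lie eight of ten or more of its steps, and so much a next step of the class has to allow for; less far the more downhill that next step is. At the more reliable ωB97M-V/def2-TZVP the median reaction energy for this step's class would be about -13 kcal/mol in place of -7.0 kcal/mol.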